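Question: what happens in the step `[N-:5]=[N+:9]=[O:1].CC(C)(C)C[C:7]#[CH:3]>>CC(C)(C)C[c:7]1[o:1][n:9][n:5][cH:3]1`, and what does its barrier say for a next step of its class?

In the alkyne `[CH:3]#[C:7]CC(C)(C)C`, C3 is the terminal carbon of the triple bond and bears one hydrogen, while C7 bears a methylene group that carries a tert-butyl group. In nitrous oxide `[N-:5]=[N+:9]=[O:1]`, N9 stands in the middle, joined by one double bond to O1 and by another to N5; N9 bears the formal positive charge and N5 the formal negative charge. As drawn, from left to right, this step is a 1,3-dipolar cycloaddition of nitrous oxide to an alkyne. Two bonds form: O1-C7 joins the oxygen end to the carbon with the side chain, and N5-C3 joins the nitrogen end to the terminal carbon. O1-N9 drops to a single bond, and the triple bond C7-C3 becomes a bond of the new ring. The product `CC(C)(C)C[c:7]1[cH:3][n:5][n:9][o:1]1` holds a five-membered ring, in which C7 bears the oxygen and the side chain, C3 bears the nitrogen and the hydrogen, and formal charges are absent.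

The geometries come from B3LYP-D3(BJ)/def2-SVP; the barriers, electronic energies in the gas phase, count from the separated molecules. Between B3LYP-D3(BJ)/def2-SVP and ωB97M-V/def2-TZVP this step's barrier moves by +5.5 kcal/mol: from 22.7 kcal/mol to 28.2 kcal/mol. Over 119 steps of the class, computed alike, that change has a median of +5.5 kcal/mol; its middle eight tenths run from +5.1 kcal/mol to +5.8 kcal/mol: this step lies inside that span. What to allow for on a next step of this class computed alike: 0.4 kcal/mol around the barrier at B3LYP-D3(BJ)/def2-SVP with the class's median added, as in eight of ten or more of these steps. Left as they are, this step's two barriers are 5.5 kcal/mol apart; the sum with the median is 28.2 kcal/mol, 0.0 kcal/mol the distance left: within the allowance. This step is itself among the 119 steps counted.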